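What sits at the reacting atoms? In `C[C:5]1(C)[CH:2]=[C:1](c2ccccc2)[CH:9]=[CH:8][S:3]1>>C[C:5](C)=[CH:2]/[C:1](c1ccccc1)=[CH:9]\[CH:8]=[S:3]`, two methyl groups stand on C5, the saturated ring carbon, and C5 is bonded to S3 and to C2. The phenyl group stands on C1, which is bonded to C2 and C9. Each of C2, C9 and C8 carries a hydrogen, and C8 is bonded to sulfur. The drawn ring holds six atoms, sulfur and five carbons.

As drawn, from left to right, this step is a six-electron ring opening of a 2H-thiopyran, in which the bond from sulfur to the saturated ring carbon breaks, to an open-chain thiocarbonyl compound with a cis middle double bond.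

The drawing settles the bookkeeping. S3-C5 breaks. C5-C2 rises to a double bond, C2-C1 drops to a single bond, C1-C9 rises to a double bond, C9-C8 drops to a single bond, and S3-C8 rises to a double bond. Energy is another matter. How high is the saddle point above the ring? Where does the open chain lie? And how far does each number differ from level to level?

The saddle point and the minima on both sides were optimised at B3LYP-D3(BJ)/def2-SVP; every other level here is a single point on those geometries. Unless something else is named, an energy here is an electronic energy at B3LYP-D3(BJ)/def2-SVP in the gas phase, and a barrier is counted from the reactant at its lowest located minimum. For the climb out of the ring, the calculation finds a barrier of 23.4 kcal/mol at B3LYP-D3(BJ)/def2-SVP in the gas phase, in electronic energy, above the reactant at its lowest located minimum. The open chain comes with a reaction energy of 12.4 kcal/mol at B3LYP-D3(BJ)/def2-SVP in the gas phase, in electronic energy, between the reactant and the product, each at its lowest located minimum.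

Take one functional after another: what does PBE0-D3(BJ)/def2-SVP say? A single point yields a barrier of 27.6 kcal/mol at PBE0-D3(BJ)/def2-SVP//B3LYP-D3(BJ)/def2-SVP in the gas phase, in electronic energy, above the reactant at its lowest located minimum. Going from B3LYP-D3(BJ)/def2-SVP to PBE0-D3(BJ)/def2-SVP//B3LYP-D3(BJ)/def2-SVP, in electronic energy in the gas phase, raises the barrier, counted from the reactant at its lowest located minimum, by 4.2 kcal/mol. For the open chain there is a reaction energy of 17.1 kcal/mol at PBE0-D3(BJ)/def2-SVP//B3LYP-D3(BJ)/def2-SVP in the gas phase, in electronic energy, between the reactant and the product, each at its lowest located minimum.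

What about PBE0-D3(BJ)/def2-TZVP, the same functional with another basis set? Here the saddle point carries a barrier of 28.3 kcal/mol at PBE0-D3(BJ)/def2-TZVP//B3LYP-D3(BJ)/def2-SVP in the gas phase, in electronic energy, above the reactant at its lowest located minimum. Going from B3LYP-D3(BJ)/def2-SVP to PBE0-D3(BJ)/def2-TZVP//B3LYP-D3(BJ)/def2-SVP, in electronic energy in the gas phase, raises the barrier, counted from the reactant at its lowest located minimum, by 4.9 kcal/mol. The ring and the open chain stand apart by a reaction energy of 16.5 kcal/mol at PBE0-D3(BJ)/def2-TZVP//B3LYP-D3(BJ)/def2-SVP in the gas phase, in electronic energy, between the reactant and the product, each at its lowest located minimum.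

Now another functional: what does M06-2X/6-31G(d) say? The saddle point comes to a barrier of 29.8 kcal/mol at M06-2X/6-31G(d)//B3LYP-D3(BJ)/def2-SVP in the gas phase, in electronic energy, above the reactant at its lowest located minimum. Going from B3LYP-D3(BJ)/def2-SVP to M06-2X/6-31G(d)//B3LYP-D3(BJ)/def2-SVP, in electronic energy in the gas phase, raises the barrier, counted from the reactant at its lowest located minimum, by 6.4 kcal/mol. The open chain comes with a reaction energy of 14.6 kcal/mol at M06-2X/6-31G(d)//B3LYP-D3(BJ)/def2-SVP in the gas phase, in electronic energy, between the reactant and the product, each at its lowest located minimum.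

And with M06-2X/6-311+G(d,p)? The answer for the saddle point is a barrier of 29.4 kcal/mol at M06-2X/6-311+G(d,p)//B3LYP-D3(BJ)/def2-SVP in the gas phase, in electronic energy, above the reactant at its lowest located minimum. Going from B3LYP-D3(BJ)/def2-SVP to M06-2X/6-311+G(d,p)//B3LYP-D3(BJ)/def2-SVP, in electronic energy in the gas phase, raises the barrier, counted from the reactant at its lowest located minimum, by 6.0 kcal/mol. For the open chain there is a reaction energy of 14.8 kcal/mol at M06-2X/6-311+G(d,p)//B3LYP-D3(BJ)/def2-SVP in the gas phase, in electronic energy, between the reactant and the product, each at its lowest located minimum.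

One level remains to be asked, ωB97X-D/6-311+G(d,p). Its single point yields a barrier of 29.2 kcal/mol at ωB97X-D/6-311+G(d,p)//B3LYP-D3(BJ)/def2-SVP in the gas phase, in electronic energy, above the reactant at its lowest located minimum. Going from B3LYP-D3(BJ)/def2-SVP to ωB97X-D/6-311+G(d,p)//B3LYP-D3(BJ)/def2-SVP, in electronic energy in the gas phase, raises the barrier, counted from the reactant at its lowest located minimum, by 5.8 kcal/mol. The open chain, in its turn, comes with a reaction energy of 13.6 kcal/mol at ωB97X-D/6-311+G(d,p)//B3LYP-D3(BJ)/def2-SVP in the gas phase, in electronic energy, between the reactant and the product, each at its lowest located minimum.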